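`CN(C)C(=O)[CH:5]=[N+:6]=[N-:3].FC(F)[C:8]#[CH:4]>>CN(C)C(=O)[C@H:5]1[N:6]=[N:3][C:8](C(F)F)=[CH:4]1`

`[CH2:5]=[N+:6]=[N-:3].FC(F)[C:8]#[CH:4]>>FC(F)[C:8]1=[CH:4][CH2:5][N:6]=[N:3]1`

The two reactions shown share their class: either one, taken from left to right as drawn, is a 1,3-dipolar cycloaddition of a diazo compound to an alkyne.

The single change between the two reactions lies on C5: the dimethylcarbamoyl member has a dimethylcarbamoyl group there, and the hydrogen member has a hydrogen atom in its place. On the left-hand side of each stand two molecules. One is the diazo compound, a chain C5, N6, N3 with a formal positive charge on N6 and a formal negative charge on N3; the other is the alkyne, whose triple bond C4-C8 has a hydrogen on C4 and a difluoromethyl group on C8. On the right-hand side of each stands one molecule, a five-membered ring of C5, N6, N3, C8 and C4, free of formal charges. The right-hand side has two bonds that the left-hand side lacks: C5-C4 forms, and N3-C8 forms. No bond between two atoms is gone altogether. C5-N6 drops to a single bond, and C4-C8, triple on the left, stands as a double bond on the right. The changed group sits directly on C5, an atom whose bonds change, on both sides: its carbonyl carbon is bonded to C5 in the diazo compound and to the ring carbon C5 in the product, next to N6 and C4 of the ring.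

Reaction energies are ranked with their signs, the more negative being the lower, and not ranked at 1.0 kcal/mol or less apart; both reaction energies are defined alike: the difference between the separate, relaxed molecules of the two sides, with the left-hand side subtracted; only the kind of energy changes; level and medium stay B3LYP-D3(BJ)/def2-SVP and the gas phase; the four numbers rest on the structures optimised at B3LYP-D3(BJ)/def2-SVP, on which the harmonic frequencies are computed at the same level; the conditions behind a free energy are an ideal gas at 1 atm for each molecule, and 298.15 K; both reactions join two molecules into one; the entropy lost with the free motion of two molecules enters only the free energy, with a plus sign.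

The reaction energies in electronic energy are -52.9 kcal/mol (the dimethylcarbamoyl member) and -58.6 kcal/mol (the hydrogen member); the hydrogen member's reaction energy is the lower of the two, by 5.7 kcal/mol.

Taken in free energy, the reaction energy is -35.3 kcal/mol in the dimethylcarbamoyl member's case and -41.4 kcal/mol in the hydrogen member's: the hydrogen member is lower in reaction energy by 6.1 kcal/mol.

Subtracting the dimethylcarbamoyl member's reaction energy from the hydrogen member's gives the energy of a formal exchange: the hydrogen member's reaction forwards, the dimethylcarbamoyl member's backwards.

The step from electronic energy to free energy changes the reaction energy of the dimethylcarbamoyl member by +17.6 kcal/mol and that of the hydrogen member by +17.2 kcal/mol; that takes the difference from -5.7 kcal/mol to -6.1 kcal/mol: a change of 0.4 kcal/mol.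

From 315 reactions of this class 329 pairs were formed and counted: signs aside, the median is 17.5 kcal/mol for a reaction energy's shift and 0.5 kcal/mol for a difference's change, and 1.3 kcal/mol bounds the change in eight pairs out of ten; 261 pairs can be ranked in electronic energy, and in free energy the ranking is unchanged in 231, reversed in none and lost, as too close, in 30; this pair was itself counted.

For one more pair from the class, the difference in electronic energy serves as the estimate in free energy, to within 1.3 kcal/mol eight times out of ten; the ranking is kept in 231 of 261 ranked pairs; single reaction energies are shifted at least twice as much, 17.5 kcal/mol against 0.5 kcal/mol in the median; the 1.3 kcal/mol reflects how the differences scatter, not how accurate the harmonic treatment is.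

This pair's own difference changes by 0.4 kcal/mol between the two settings, within the rule's 1.3 kcal/mol; in electronic energy as in free energy, the lower reaction energy belongs to the hydrogen member.

How often such an estimate holds was counted on some computed cases of the class; for further cases it may hold less often.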